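How high is the barrier when this molecule turns about the bond between its two rings? Before any energy, turn to the drawing.

`s1c[cH:2][c:4]([c:9]1[CH3:1])-[c:8]1[cH:11]c(cc[c:6]1[NH:10]C(c1ccc(C#N)o1)=O)N1CCN(CC1)C`

You are looking at a benzene ring joined through C8-C4 to a thiophene ring. That single bond is the axis of the motion, with the benzene ring on one side and the thiophene ring on the other. What kind of step is this? The step is a turn around the bond that joins two aromatic rings, by way of the flat form. Now look at the neighbours. Around C4-C8, C2 bears a hydrogen, C9 bears a methyl group, C11 bears a hydrogen and C6 bears a nitrogen substituent. That nitrogen, N10, carries the hydrogen H10 and a carbonyl group, and the carbonyl carbon leads on to a furan ring with a nitrile group on it. Opposite C6 on the benzene ring sits a methylpiperazine ring, joined through one of its nitrogens. In the thiophene ring, the sulfur is bonded to C9 and to an unlabelled carbon, and that carbon is bonded to C2.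

OrbMol v2 (a neural network potential) produced structures and energies. The drawing fixes the connections and leaves the shape open, and you can follow that shape at three points: at the outset, at the top and at the finish.

Which atoms face each other on the way through? In the flat form C9 lines up with C11, and C2 with C6. How do the two rings stand at each point? The angle between the two ring planes reads 3° at the top, against about 65° at the outset and about 65° at the finish. The torsion angle C9-C4-C8-C6 is 176° at the top. Which hydrogens meet along the way? Where C9 passes C11, the nearest approach is H1···H11 at 1.99 Å. At the top, where C2 meets C6, H2···H10 is down to 2.06 Å. Does the framework around the axis give way? C4-C8 passes from 1.48 Å through 1.50 Å at the top to 1.49 Å. The angle C9-C4-C8 runs from 124° through 126° at the top to 124°. And what about the amide arm on the benzene ring? The group joined through C6-N10 turns as well.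

The potential stands in for ωB97M-V/def2-TZVPD. Now return to the opening question and read the energies.

Values are gas-phase electronic energy, counted from the first minimum. The passage runs through a saddle point 11.6 kcal/mol above the start. The barrier belongs to a single starting conformer. Where does the finish lie? The end lies at 0.4 kcal/mol against the start, which counts as level. One limit remains on all of this. Only this passage was computed, not the one that brings C9 past C6.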